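`CC(=O)OC[N+:8](=[CH2:6])[CH-:5]/[C:10](C)=[C:1](/C)[CH3:2]`

B: At the transition state of this step, which of the two bonds to H2 has come further?

A: Start with the drawing: `CC(=O)OC[N+:8](=[CH2:6])[CH-:5]/[C:10](C)=[C:1](/C)[CH3:2]>>CC(=O)OC[N:8]([CH3:6])/[CH:5]=[C:10](/C)[C:1](C)=[CH2:2]`.

A: As drawn, from left to right, this step is a [1,6] shift of hydrogen from a methyl group, cis to the dipole on the far carbon of the vinyl group, to the methylene end of a vinyl azomethine ylide, giving an N-methyl-1-aminodiene.

B: What has to change, bond by bond?

A: The H2-C2 bond breaks and a new H2-C6 bond forms. Those are the only two bonds that appear or vanish in the drawing. In the rest of the frame, C2-C1 rises to a double bond and C10-C5 rises to a double bond, while C1-C10 drops to a single bond and N8-C6 drops to a single bond.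

B: And what sits around the reacting atoms?

A: C2 is a methyl carbon on C1, which carries a second methyl group. C10 bears one more methyl group. C6 is a methylene carbon on N8, the atom with the formal plus charge, and C5, with the formal minus charge, joins N8 to C10. The acetoxymethyl group stands on N8.

B: How long are the two bonds to H2 at the saddle point?

A: The optimised structure has 1.59 Å for H2-C6 and 1.23 Å for H2-C2 at the transition state. The ends of the path have an H2-C2 distance of 1.12 Å at the reactant end of the path and an H2-C6 distance of 1.10 Å at the product end of the path.

B: Lengths of two different bonds are hard to set side by side. How far has each one come?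

A: The bond orders are of Wiberg's kind, in the IAO basis and the charges are IAO charges, at B3LYP-D3(BJ)/def2-SVP. H2-C6 has made 27% of its change in bond order at the transition state, and H2-C2 has made 28% of its change in bond order. So to your question: at the transition state, H2-C2 and H2-C6 are about equally far along.

B: Where between reactant and product does the saddle point lie?

A: The saddle point is early.

B: What about the heavy-atom frame at that point?

A: The carbon chain shows a C2-C1 bond order of 1.23 at the transition state, a C10-C5 bond order of 1.37 and a C1-C10 bond order of 1.44. On nitrogen the calculation has an N8-C6 bond order of 1.23.

B: Does H2 change its charge on the way to the saddle point?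

A: The calculation has H2 with a charge of 0.13 e at the reactant end of the path and H2 with a charge of 0.13 e at the transition state.

B: And what motion carries the system across?

A: The saddle point has a single imaginary frequency of 618i cm-1. In that motion, of the stretching of the two forming and breaking bonds in the imaginary mode, H2-C6 makes up 71%.

B: How high is the climb, then?

A: The setting, unless another is named: free energy (low modes after Grimme, 1 atm), ωB97M-V/def2-TZVP//B3LYP-D3(BJ)/def2-SVP, the gas phase, with a barrier measured from the reactant at its lowest located minimum. The calculation gives a 4.5 kcal/mol barrier at ωB97M-V/def2-TZVP//B3LYP-D3(BJ)/def2-SVP in the gas phase, in free energy (low modes after Grimme, 1 atm), above the reactant at its lowest located minimum.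

B: Is there any stop on the way, and where does the step end?

A: The path runs in one stage. The step closes with a reaction energy of -30.4 kcal/mol at ωB97M-V/def2-TZVP//B3LYP-D3(BJ)/def2-SVP in the gas phase, in free energy (low modes after Grimme, 1 atm), between the reactant and the product, each at its lowest located minimum.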